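The bonds to be made and broken in `C=[CH:2][N:8](N)[C:4](C)=O>>C[CH:4]=O.C=[C:2]=[N:8]N` are three: C4-H2 forms, C2-H2 breaks and N8-C4 breaks. Steps of two public data sets, computed anew, with the same pattern of forming, breaking and order-changing bonds between the same elements make up its class.

What is the reactant? `C=[CH:2][N:8](N)[C:4](C)=O` is one open-chain molecule with no ring in it. Its centre is N8, a nitrogen with three substituents and no hydrogen: a vinyl group joined through C2, an acetyl group joined through C4, and an amino group joined through its own nitrogen.

What sits at the reacting atoms? C2 is the inner carbon of the vinyl group. It bears H2, its one hydrogen, has a double bond to the terminal methylene carbon, and has a single bond to N8. C4 is the carbonyl carbon of the acetyl group. It has a double bond to oxygen and bears a methyl group, and its third bond goes to N8. The methyl group, the carbonyl oxygen, the methylene carbon and the amino group stay outside the list of bonds that change.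

How many steps and which atoms are involved? All of these changes belong to the same step, in which H2 passes from C2 to C4. At the saddle point the reacting atoms C2, H2, C4 and N8 form a ring of four atoms.

What comes out? One molecule gives two. In `C[CH:4]=O`, acetaldehyde, C4 now bears the former H2 where N8 stood. In `C=[C:2]=[N:8]N`, N8-C2 rises to a double bond, and C2 now bears two double bonds and no hydrogen.

Geometries from B3LYP-D3(BJ)/def2-SVP; on them electronic energies in the gas phase, barriers from the minimum at the reactant end of the path. At M06-2X/def2-TZVP this step's barrier is 97.2 kcal/mol, at ωB97M-V/def2-TZVP 96.2 kcal/mol: a move by -1.0 kcal/mol. That move has a median of -1.1 kcal/mol in its class (86 steps computed alike) and runs from -2.0 kcal/mol to -0.3 kcal/mol in eight of ten: this step lies inside that span. What to allow for on a next step of this class computed alike: 0.9 kcal/mol around the barrier at M06-2X/def2-TZVP with the class's median added, as in eight of ten or more of these steps. This step's own sum, 96.1 kcal/mol, misses its barrier at ωB97M-V/def2-TZVP by 0.1 kcal/mol: within the allowance; without the median added the miss is 1.0 kcal/mol; this step is itself among the 86 steps counted.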